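I begin where the forecaster began. The forecaster pictured the nitrone inserting into a carbon-carbon single bond of the amide in one cyclic arrangement of five atoms. The forecaster reasoned that this differs from an addition to a pi bond, because a strong and unpolarised single bond would have to give. It thought that the methyl group would bridge two carbons with little to steady its partial charges. The forecaster argued that the amide nitrogen and the carbonyl oxygen would steady the carbonyl carbon as the methyl departs. It reasoned that the nitrone oxygen should be a good nucleophile toward that carbon, so the carbon-oxygen contact was expected to be the tighter one. The methyl carbon was expected to sit further from the nitrone carbon and to be only partly detached from the carbonyl carbon. The forecaster judged that cleaving an alkyl group from a carbonyl carbon would be costly, and it expected the nitrone carbon to give up its conjugation with nitrogen. From that it expected a very high barrier. The forecaster concluded that the geometric reorganisation would put the saddle point in the middle between the two sides.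

Now I read the structures myself. The reactants are `[O-:6][NH+:7]=[CH2:2]` and `N[C:1](=O)[CH3:5]`. The product is `N[C:1](=O)[O:6][NH:7][CH2:2][CH3:5]`. C2-C5 forms. C1-O6 forms. C5-C1 breaks. The reacting atoms C1, O6, N7, C2 and C5 make a ring of five atoms.

I take geometry next. The calculation gives C2-C5 at 2.28 Å and C1-O6 at 1.73 Å and C5-C1 at 2.09 Å at the transition state.

Then I ask what those distances mean as bonding. One convention is needed here: the bond orders are of Wiberg's kind, in the IAO basis and the charges are IAO charges, at B3LYP-D3(BJ)/def2-SVP on the data set's geometries. At the saddle point I find a bond order of 0.35 for C2-C5 at the transition state, a bond order of 0.53 for C1-O6 and a bond order of 0.45 for C5-C1. On the two new bonds: the bond order of C2-C5 at the transition state, 0.35, is smaller than that of C1-O6, 0.53. The nitrone skeleton shows a bond order of 1.46 for C2-N7 at the transition state and a bond order of 1.09 for N7-O6. On the shares of change: C2-C5 has made 34% of its change in bond order, and C1-O6 has made 52% of its change in bond order. For the breaking bond, C5-C1 has made 54% of its change in bond order. On the two bonds at C1: C5-C1 and C1-O6 are about equally far along at the transition state. Over all three, the three forming and breaking bonds have made 47% of their change in bond order on average at the transition state.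

I look at the charges on the migrating group and its neighbours. The calculation gives C5 with a charge of -0.55 e and C1 with a charge of 0.49 e. Beside them stand C2 with a charge of -0.12 e and O6 with a charge of -0.38 e.

Now the energies, and I fix the convention: barriers are counted from the separate reactants, each as the data set optimised it on its own; unless something else is named they are given in electronic energy, in the gas phase, at B3LYP-D3/TZVP. The RGD1 data set gives the energies, at B3LYP-D3/TZVP; ours, on the set's geometries, are the bond orders and charges, at B3LYP-D3(BJ)/def2-SVP; the set assigned the saddle point to this reaction with a trained classifier, and it reports no path followed from it at a DFT level. The calculation gives a barrier in electronic energy at B3LYP-D3/TZVP in the gas phase (above the separate reactants, each as the data set optimised it on its own) that comes to 66.7 kcal/mol. For the two sides it gives a reaction energy in electronic energy at B3LYP-D3/TZVP in the gas phase (between the molecules of the two sides, each as the data set optimised it on its own) that comes to -25.4 kcal/mol. The way back has a reverse barrier of 92.1 kcal/mol in electronic energy at B3LYP-D3/TZVP in the gas phase (above the product as the data set optimised it on its own).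

I go through the verdicts one at a time. On the barrier: the blind forecast of 58.0 kcal/mol for the barrier in electronic energy at B3LYP-D3/TZVP in the gas phase (above the separate reactants, each as the data set optimised it on its own) came out 8.7 kcal/mol too low. On the methyl carbon and the nitrone carbon: the blind forecast of 2.20 Å for C2-C5 at the transition state came out 0.08 Å too short, which counts as a hit. On the oxygen and the carbonyl carbon: the forecast of 1.95 Å for C1-O6 came out 0.22 Å too long. On the position of the saddle point: the blind forecast that the transition state would be central holds: the saddle point is central.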